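The partners are `C=C/[CH:5]=[N+:3](\C)[CH2-:9]` and `Br[C:2]#[CH:4]`. In the nitrogen partner, C5 carries a vinyl group and is double-bonded to N3, which bears a methyl group and the formal positive charge. C9 is a bare methylene end with the formal negative charge. In the alkyne, C2 carries the bromine, C4 carries a hydrogen, and a triple bond joins the two.

Which alkyne carbon can meet which end of the nitrogen partner? There are two answers. One is drawn as `C=C/[CH:5]=[N+:3](\C)[CH2-:9].Br[C:2]#[CH:4]>>C=C[C@@H:5]1[N:3](C)[CH2:9][C:2](Br)=[CH:4]1`: C5-C4 and C9-C2 form, and this path goes by the name substituted carbon at unsubstituted carbon. The other is drawn as `C=C/[CH:5]=[N+:3](\C)[CH2-:9].Br[C:2]#[CH:4]>>C=C[C@@H:5]1[N:3](C)[CH2:9][CH:4]=[C:2]1Br`: C5-C2 and C9-C4 form, and this path goes by the name substituted carbon at substituted carbon. Two bonds form on each path, C5-N3 drops to a single bond, and C2-C4 drops from a triple to a double bond. Each product has a ring of five atoms holding N3, C5, C9, C2 and C4. In `C=C[C@H:5]1[C:2](Br)=[CH:4][CH2:9][N:3]1C`, the vinyl group and the bromine stand on the neighbouring ring carbons C5 and C2. In `C=C[C@H:5]1[CH:4]=[C:2](Br)[CH2:9][N:3]1C`, C4 is the neighbour of C5, and the bromine stands on C2, bonded to C9.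

Which of the two should have the lower barrier? The forecaster reasoned that the nitrogen partner would be the electron-rich one and the bromoalkyne the electron-poor one. It reasoned that the vinyl group would draw charge away from C5 and leave C9 with the largest share of the occupied frontier orbital. The forecaster thought that donation from the bromine would push the vacant orbital onto C4 (probably a mistake, as such donation tends to push it onto C2), and on that premise that C9 should pair with C4 and leave C5 to close onto C2. The vinyl group and the bromine would then come together on adjacent ring carbons, and the forecaster judged that this penalty should be only partly felt. The forecaster expected that the substituted carbon at substituted carbon path would have the lower barrier.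

What follows is electronic energy at ωB97M-V/def2-TZVP on geometries from B3LYP-D3(BJ)/def2-SVP in the gas phase, with each barrier counted from the separated molecules, wherever nothing else is named. The blind forecast that the substituted carbon at substituted carbon path would have the lower barrier does not hold: the barrier in electronic energy above the separated molecules at ωB97M-V/def2-TZVP//B3LYP-D3(BJ)/def2-SVP in the gas phase on the substituted carbon at unsubstituted carbon path, -1.4 kcal/mol, and that on the substituted carbon at substituted carbon path, -1.1 kcal/mol, are about the same.

What do the two saddle points look like? The reacting atoms form a ring of five atoms at the transition state of each path. C9-C2 at the transition state of the substituted carbon at unsubstituted carbon path, 2.51 Å, is shorter than C5-C4, 2.62 Å. C5-C2 at the transition state of the substituted carbon at substituted carbon path, 2.67 Å, is longer than C9-C4, 2.53 Å.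

How far have the new bonds come? The bond orders are of Wiberg's kind, in the IAO basis, at B3LYP-D3(BJ)/def2-SVP. C5-C4 has made 13% of its change in bond order at the transition state of the substituted carbon at unsubstituted carbon path, and C9-C2 has made 17% of its change in bond order. At the transition state of the substituted carbon at unsubstituted carbon path, C9-C2 and C5-C4 are about equally far along. Turning to the other saddle point, C5-C2 has made 12% of its change in bond order at the transition state of the substituted carbon at substituted carbon path, and C9-C4 has made 16% of its change in bond order. At the transition state of the substituted carbon at substituted carbon path, C9-C4 and C5-C2 are about equally far along. The transition state is early in both paths.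

How far apart do the two saddle points lie in energy? The barrier in electronic energy above the separated molecules at ωB97M-V/def2-TZVP//B3LYP-D3(BJ)/def2-SVP in the gas phase of the substituted carbon at substituted carbon path and that of the substituted carbon at unsubstituted carbon path lie 0.3 kcal/mol apart, which counts as about the same. The substituted carbon at unsubstituted carbon path and the substituted carbon at substituted carbon path lie too close to name a winner. The same two structures also carry a second pair of barriers: the barrier in electronic energy above the separated molecules at B3LYP-D3(BJ)/def2-SVP in the gas phase on the substituted carbon at unsubstituted carbon path, -3.3 kcal/mol, and that on the substituted carbon at substituted carbon path, -3.1 kcal/mol, are about the same.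

What remains is the pair of ring products, `C=C[C@H]1C=C(Br)CN1C` and `C=C[C@H]1C(Br)=CCN1C`. For these two, the reaction energy in electronic energy between the separate, relaxed molecules of the two sides at ωB97M-V/def2-TZVP//B3LYP-D3(BJ)/def2-SVP in the gas phase on the substituted carbon at unsubstituted carbon path, -90.6 kcal/mol, and that on the substituted carbon at substituted carbon path, -90.6 kcal/mol, are about the same.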